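`C=C/[CH:3]=[N+:5](\C)[CH2-:2].COC(=O)C[C:8]#[CH:1]`

The azomethine ylide is a chain of three heavy atoms, C3, N5 and C2, with a reacting carbon at each end. C3 bears one hydrogen and a vinyl group, which places a carbon-carbon double bond right next to it. N5, in the middle, holds the formal positive charge and a methyl group, and it is drawn double-bonded to C3 and single-bonded to C2. C2 is a methylene end with the formal negative charge and bears no other substituent. In the alkyne, C1 is the terminal carbon and bears one hydrogen. C8 bears a methylene group, and this methylene group separates the ester group from C8. The reaction as drawn is `C=C/[CH:3]=[N+:5](\C)[CH2-:2].COC(=O)C[C:8]#[CH:1]>>C=C[C@@H:3]1[N:5](C)[CH2:2][CH:1]=[C:8]1CC(=O)OC`.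

As drawn, from left to right, this step is a 1,3-dipolar cycloaddition of an azomethine ylide to an alkyne. The drawn product pairs C3 with C8 and C2 with C1, so C3-C8 forms and C2-C1 forms. A five-membered ring of C3, N5, C2, C1 and C8 closes. C3-N5 drops to a single bond. C8-C1 is drawn triple in the alkyne and double in the ring. N5 carries no formal charge in the product and keeps its methyl group, the vinyl group stays on C3, and the side chain with the ester group stays on C8.

The structures alone give neither a place nor a height for the transition state. Here the level is B3LYP-D3(BJ)/def2-SVP in the gas phase, energies are told in electronic energy and a barrier is measured from the complex of the two partners, save where something else is named. Bond orders are Wiberg bond orders in the IAO basis.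

Where does the transition state lie? The transition state lies at 25% of the stretch of the path in which the bonds change. C3, C8, C2 and C1 are the atoms to look at there. 25% into the stretch of the path in which the bonds change, the electronic energy at B3LYP-D3(BJ)/def2-SVP in the gas phase stands at 5.2 kcal/mol above the complex of the two partners; C3-C8 is 2.59 Å long (bond order 0.17), C2-C1 is 2.32 Å long (0.27).

How high is the barrier? The calculation gives a 5.2 kcal/mol barrier above the complex of the two partners, in electronic energy at B3LYP-D3(BJ)/def2-SVP in the gas phase. Beside it stands a 6.1 kcal/mol barrier above the complex of the two partners, in electronic energy at ωB97M-V/def2-TZVP//B3LYP-D3(BJ)/def2-SVP in the gas phase.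

How far have the two forming bonds come at the transition state? At the transition state the two forming bonds stand, on average, at 20% of their change in bond order; under 40% counts as early and over 60% as late, so it is early; the per cent of the stretch measures something else, the place on the way. Along the path the bonds change in one stage.

Then the bonds to look at are again C3-C8 and C2-C1. 97% into the stretch of the path in which the bonds change, the electronic energy at B3LYP-D3(BJ)/def2-SVP in the gas phase stands at 54.1 kcal/mol below the complex of the two partners; C3-C8 is 1.66 Å long (bond order 0.90), C2-C1 is 1.54 Å long (0.99). From the point at 97% of that stretch the energy has 12.5 kcal/mol yet to fall to the minimum at the product end of the path. The step has a reaction energy of -66.6 kcal/mol between the minima at the two ends of the path, in electronic energy at B3LYP-D3(BJ)/def2-SVP in the gas phase.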